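`CC[N+:8](=[CH2:6])[O-:2].O=C(C(F)(F)F)[C:5]1=[CH:3]CCC1`

Two bonds have to be made in this reaction, C6-C3 and O2-C5: `CC[N+:8](=[CH2:6])[O-:2].O=C(C(F)(F)F)[C:5]1=[CH:3]CCC1>>CC[N:8]1[CH2:6][C@H:3]2CCC[C@@:5]2(C(=O)C(F)(F)F)[O:2]1`. Both new bonds start from atoms of the nitrone `[CH2:6]=[N+:8]([O-:2])CC`: its carbon end C6 and its oxygen O2, with N8 between them carrying the ethyl group. O2 bears the formal negative charge and N8 the positive one, and C6-N8 is drawn as a double bond. The other partner, the alkene `O=C([C:5]1=[CH:3]CCC1)C(F)(F)F`, is a five-membered carbon ring. Its double bond is C3-C5. C3 carries one hydrogen, and C5 carries the ketone with its trifluoromethyl group.

Now read the product side. C5 has O2, C3, a ring carbon and the ketone carbon on it, with no hydrogen, and C3 keeps its hydrogen. As drawn, C6-N8 drops to a single bond and C3-C5 drops to a single bond. The new ring runs O2, N8, C6, C3, C5 and back to O2, and it shares C3-C5 with the old carbon ring. The path in the calculation is the s-cis one: the oxygen of the carbonyl group on C5 stands on the same side of its bond to C5 as the double bond C3-C5.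

The step drawn here, read from left to right, is a 1,3-dipolar cycloaddition of a nitrone to an alkene. The ring that holds the reacting double bond sits under the dipole's middle atom, and the group on that ring's reacting carbon points away from that atom.

What I want from the calculation is the position of the barrier and the order in which the two new bonds are made. The calculated path comes next. The setting, unless another is named: electronic energy, B3LYP-D3(BJ)/def2-SVP, the gas phase, with a barrier measured from the complex of the two partners. Bond orders are Wiberg bond orders in the IAO basis.

The pairs to watch are C6 with C3 and O2 with C5: the point at 3% of the stretch of the path in which the bonds change has an electronic energy at B3LYP-D3(BJ)/def2-SVP in the gas phase of 4.2 kcal/mol above the complex of the two partners, with 2.55 Å for C6-C3 (bond order 0.10), 2.64 Å for O2-C5 (0.05).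

Where does the transition state lie? The transition state comes at 35% of the stretch of the path in which the bonds change. Its height comes out as a barrier of 11.7 kcal/mol above the complex of the two partners, in electronic energy at B3LYP-D3(BJ)/def2-SVP in the gas phase. The same structure also carries a barrier of 16.6 kcal/mol above the complex of the two partners, in electronic energy at ωB97M-V/def2-TZVP//B3LYP-D3(BJ)/def2-SVP in the gas phase.

How far have the two forming bonds come by then? The two forming bonds have made 35% of their change in bond order at the transition state, on average: by that measure (under 40% early, over 60% late) it is early; where it lies on the way, in per cent of the stretch, is another measure.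

Do C6-C3 and O2-C5 change together or one after the other? Along the path C6-C3 changes before O2-C5. C6-C3 is half changed at 35% of the stretch of the path in which the bonds change, and O2-C5 is half changed at 70% of that stretch. The path has a single stage.

O2 and C5 are the pair to watch now: the point at 75% of the stretch of the path in which the bonds change has an electronic energy at B3LYP-D3(BJ)/def2-SVP in the gas phase of 3.8 kcal/mol above the complex of the two partners, with 1.59 Å for C6-C3 (bond order 0.90), 1.99 Å for O2-C5 (0.52). At 75% of that stretch the path is not yet at its end: the energy there lies 18.5 kcal/mol above the minimum at the product end of the path. The step carries a -14.7 kcal/mol reaction energy between the minima at the two ends of the path, in electronic energy at B3LYP-D3(BJ)/def2-SVP in the gas phase.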